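I look at the drawing first: `CC(C)/[CH:4]=[S+:7]/[O-:2].C1CC([CH:8]=[CH2:3])C1>>CC(C)[C@@H:4]1[S:7][O:2][C@H:8](C2CCC2)[CH2:3]1`. C4 carries an isopropyl group and one hydrogen, and it is double-bonded to S7. S7 holds the formal plus charge and also carries O2, which holds the formal minus charge. On the alkene, C8 carries the cyclobutyl ring and C3 is the bare methylene end.

The step drawn here, read from left to right, is a 1,3-dipolar cycloaddition of a sulfine (a thiocarbonyl oxide) to an alkene.

I read the product next. C4-C3 forms and O2-C8 forms, and C4, S7, O2, C8 and C3 end up in one ring of five atoms. C4-S7 drops to a single bond, and C3-C8 drops to a single bond. The transition state is endo.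

I ask what is open. How high is the barrier? From where do I count it? Does it move when the level changes? Does it move with the medium? Where does the step end?

I need an energy now. What follows is electronic energy at ωB97M-V/def2-TZVP on geometries from B3LYP-D3(BJ)/def2-SVP in the gas phase wherever nothing else is named, with each barrier counted from the separated molecules. The saddle point has a 17.7 kcal/mol barrier in electronic energy above the separated molecules at ωB97M-V/def2-TZVP//B3LYP-D3(BJ)/def2-SVP in the gas phase. From the complex, the same saddle point has a 21.0 kcal/mol barrier in electronic energy above the complex of the two partners at ωB97M-V/def2-TZVP//B3LYP-D3(BJ)/def2-SVP in the gas phase. Now I compare the two zeros at the geometry's own level. Counted from the complex of the two partners the barrier in electronic energy at B3LYP-D3(BJ)/def2-SVP in the gas phase is 6.8 kcal/mol higher than counted from the separated molecules. Keep basis-set superposition in mind: with a double-zeta basis, partners that sit close use each other's basis functions, so the complex and the saddle point both come out a few kcal/mol too low relative to the separated molecules.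

What does the barrier do when the geometries stay and the level changes? The barrier in electronic energy above the separated molecules in the gas phase, always with the saddle point and the minima on both sides as optimised at B3LYP-D3(BJ)/def2-SVP, comes to 6.7 kcal/mol at B3LYP-D3(BJ)/def2-SVP, 17.0 kcal/mol at B3LYP/6-31G(d), 12.1 kcal/mol at M06-2X/6-311+G(d,p), 11.8 kcal/mol at ωB97X-D/def2-SVP and 17.7 kcal/mol at ωB97M-V/def2-TZVP. I take the shifts one at a time. Going from B3LYP-D3(BJ)/def2-SVP to B3LYP/6-31G(d)//B3LYP-D3(BJ)/def2-SVP, in electronic energy in the gas phase, raises the barrier, counted from the separated molecules, by 10.3 kcal/mol. Next, going from B3LYP-D3(BJ)/def2-SVP to M06-2X/6-311+G(d,p)//B3LYP-D3(BJ)/def2-SVP, in electronic energy in the gas phase, raises the barrier, counted from the separated molecules, by 5.4 kcal/mol. Then, going from B3LYP-D3(BJ)/def2-SVP to ωB97X-D/def2-SVP//B3LYP-D3(BJ)/def2-SVP, in electronic energy in the gas phase, raises the barrier, counted from the separated molecules, by 5.1 kcal/mol.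

Now the medium, with two solvents and two models each. Going from the gas phase to a conductor-like polarizable continuum model of acetonitrile at B3LYP-D3(BJ)/def2-SVP, in electronic energy, raises the barrier, counted from the separated molecules, by 1.6 kcal/mol, and going from the gas phase to the SMD (solvation model based on density) continuum model of acetonitrile at B3LYP-D3(BJ)/def2-SVP, in electronic energy, raises the barrier, counted from the separated molecules, by 1.5 kcal/mol. Then the other solvent. Going from the gas phase to a conductor-like polarizable continuum model of toluene at B3LYP-D3(BJ)/def2-SVP, in electronic energy, moves the barrier, counted from the separated molecules, by 0.9 kcal/mol, which counts as about the same, and going from the gas phase to the SMD (solvation model based on density) continuum model of toluene at B3LYP-D3(BJ)/def2-SVP, in electronic energy, raises the barrier, counted from the separated molecules, by 1.3 kcal/mol.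

Where does the step lead? The step has a -38.7 kcal/mol reaction energy in electronic energy between the minima at the two ends of the path at B3LYP-D3(BJ)/def2-SVP in the gas phase. It also has a -33.3 kcal/mol reaction energy in electronic energy between the minima at the two ends of the path at ωB97M-V/def2-TZVP//B3LYP-D3(BJ)/def2-SVP in the gas phase.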